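Notes to self on this cycloaddition, `Cl[C:6]1=[CH:2][CH:1]=[CH:4]C1.O=C/[CH:8]=[CH:5]/Cl>>O=C[C@H:8]1[C@:6]2(Cl)C[C@@H:4]([CH:1]=[CH:2]2)[C@@H:5]1Cl`. Start with what sits where. In the diene `Cl[C:6]1=[CH:2][CH:1]=[CH:4]C1` the five-membered ring carries a chlorine on C6, while C4 at the other end carries only hydrogen. In the dienophile `O=C/[CH:8]=[CH:5]/Cl` the aldehyde group hangs on C8 and a chlorine on C5, trans across the double bond. C6-C8 forms and C4-C5 forms, and the reacting atoms make a ring of six atoms at the endo transition state, where the aldehyde's carbonyl group is s-cis to the reacting double bond beside it. In the product C6 has four non-hydrogen neighbours, the chlorine among them.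

Before any number, the blind reasoning. The forecaster reasoned that the aldehyde pulls electron density out of the alkene and activates it. It reasoned that a cyclopentadiene is locked in the reactive shape, so the climb should be typical of an activated dienophile. The two chlorines and the quaternary centre at C6 were expected to push that climb up slightly. For the reaction energy the forecaster argued that trading two pi bonds for two sigma bonds should release plenty of energy, and it thought that the bicyclic frame would take back only part.

Convention for these notes: energies are given in electronic energy at ωB97M-V/def2-TZVP//B3LYP-D3(BJ)/def2-SVP in the gas phase, unless something else is named, and a barrier is counted from the separated molecules. For this saddle point the calculation gives a barrier of 13.3 kcal/mol in electronic energy above the separated molecules at ωB97M-V/def2-TZVP//B3LYP-D3(BJ)/def2-SVP in the gas phase. On the height of the climb: the blind forecast of 17.0 kcal/mol for the barrier in electronic energy above the separated molecules at ωB97M-V/def2-TZVP//B3LYP-D3(BJ)/def2-SVP in the gas phase came out 3.7 kcal/mol too high. The product side comes out with a reaction energy of -31.4 kcal/mol in electronic energy between the separate, relaxed molecules of the two sides at ωB97M-V/def2-TZVP//B3LYP-D3(BJ)/def2-SVP in the gas phase. The blind forecast of -30.0 kcal/mol for the reaction energy in electronic energy between the separate, relaxed molecules of the two sides at ωB97M-V/def2-TZVP//B3LYP-D3(BJ)/def2-SVP in the gas phase came out 1.4 kcal/mol too high, which counts as a hit.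

Now the same geometries at other levels. Side by side, the barrier in electronic energy above the separated molecules in the gas phase, always with the saddle point and the minima on both sides as optimised at B3LYP-D3(BJ)/def2-SVP, comes to 6.4 kcal/mol at B3LYP-D3(BJ)/def2-SVP, 4.2 kcal/mol at PBE0-D3(BJ)/def2-SVP, 15.8 kcal/mol at ωB97X-D/def2-TZVP and 13.3 kcal/mol at ωB97M-V/def2-TZVP. Relative to the geometry's own level, set against B3LYP-D3(BJ)/def2-SVP, PBE0-D3(BJ)/def2-SVP//B3LYP-D3(BJ)/def2-SVP lowers the barrier, counted from the separated molecules, by 2.2 kcal/mol, both in electronic energy in the gas phase. For the second functional, set against B3LYP-D3(BJ)/def2-SVP, ωB97X-D/def2-TZVP//B3LYP-D3(BJ)/def2-SVP raises the barrier, counted from the separated molecules, by 9.5 kcal/mol, both in electronic energy in the gas phase.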